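`CC/[C:9](=[CH:5]/[CH:6]=[N:3]/C)[O:2][SiH:7](C)C`

Si7 in `CC/[C:9](=[CH:5]/[CH:6]=[N:3]/C)[O:2][SiH:7](C)C` bears a hydrogen and two methyl groups and sits on O2; next to O2, C9 bears an ethyl group, and N3 at the other end of the chain bears a methyl group. The product side reads `CC[C:9](/[CH:5]=[CH:6]\[N:3](C)[SiH:7](C)C)=[O:2]`. As drawn, from left to right, this step is a 1,5-shift of a silyl group from oxygen to nitrogen. The starting molecule is a silyl enol ether and an imine in one chain: O2 is joined to C9, C9 is double-bonded to C5, C5 is single-bonded to C6, and C6 is double-bonded to N3. C5 and C6 each carry one hydrogen. Between the two sides, N3-Si7 forms and O2-Si7 breaks. C9-O2 rises to a double bond, and C9 is now a ketone carbon. C6-C5 rises to a double bond. N3-C6 drops to a single bond, and C5-C9 drops to a single bond. The product is a ketone and an enamine in one chain, with N3 now bearing the dimethylsilyl group, its methyl group and C6. The geometries come from B3LYP-D3(BJ)/def2-SVP; the barriers, electronic energies in the gas phase, count from the reactant at its lowest located minimum. The barrier of this step: 2.8 kcal/mol at B3LYP-D3(BJ)/def2-SVP; 3.7 kcal/mol at B3LYP-D3(BJ)/def2-TZVP; the move, +0.9 kcal/mol. The 64 steps of its class computed alike show +1.1 kcal/mol in the median for that change, eight of ten between +0.7 kcal/mol and +3.0 kcal/mol: this step lies inside that span. The class moves by +1.1 kcal/mol in the median, by less than its allowance; on a single step the median may help or not; for a next step computed alike expect the barrier at B3LYP-D3(BJ)/def2-TZVP within 1.9 kcal/mol of its barrier at B3LYP-D3(BJ)/def2-SVP plus the class's median: it held in eight of ten or more of these steps. This step's own barriers, 2.8 kcal/mol at B3LYP-D3(BJ)/def2-SVP and 3.7 kcal/mol at B3LYP-D3(BJ)/def2-TZVP, differ by 0.9 kcal/mol; with the median added the sum reads 3.9 kcal/mol and misses by 0.2 kcal/mol: within the allowance. This step is one of the 64 steps counted.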